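`N#Cc1cccc(-c2cnc[c:9]([N:4]=[N+:2]=[N-:1])[n:6]2)c1`

The forecaster's first thought on seeing the structures went to the azide chain on C9 and the ring nitrogen N6 right beside it: `N#Cc1cccc(-c2cnc[c:9]([N:4]=[N+:2]=[N-:1])[n:6]2)c1>>N#Cc1cccc(-c2cnc[c:9]3[n:4][n:2][n:1][n:6]23)c1`. The step drawn here, read from left to right, is an azide-tetrazole ring closure. Reading the drawing for my own later use: the left-hand species has a six-membered ring with two ring nitrogens, an azide chain on one ring carbon, and a cyanophenyl group on another. The azide chain runs N4, N2, N1, with N1 at its free end. N6 is bonded to C9 and to the ring carbon that bears the aryl group. The one bond drawn as new is N6-N1. The right-hand species carries a new five-membered ring fused to the six-membered one.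

The forecaster pictured the azide bending away from linear so that the lone pair on N6 could attack N1. The forecaster reasoned that the electron-poor pyrazine ring would make N6 a weaker nucleophile, which should raise the barrier slightly. It judged that the meta cyano group would have only a small effect on the barrier. The main cost should be bending the azide and losing part of its conjugation with the ring. The forecaster concluded that this cost would set the barrier. The forming bond should stay long at the saddle point because the bending would be the main distortion and bond formation would lag behind it. The forecaster expected the step to be roughly thermoneutral or mildly favourable. The forecaster concluded that the transition state would be central given the azide bending it would need.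

Now the calculation. The setting, unless another is named: electronic energy, ωB97M-V/def2-TZVP//B3LYP-D3(BJ)/def2-SVP, the gas phase, with a barrier measured from the reactant at its lowest located minimum. First, the shape of the path. The path has a single stage, and the saddle point on it has a single imaginary frequency of 310i cm-1.

How high is that saddle point? With the saddle point and the minima on both sides kept as optimised at B3LYP-D3(BJ)/def2-SVP, the barrier in electronic energy above the reactant at its lowest located minimum in the gas phase comes to 22.0 kcal/mol at B3LYP-D3(BJ)/def2-SVP, 18.5 kcal/mol at B3LYP-D3(BJ)/6-31G(d), 24.2 kcal/mol at M06-2X/def2-TZVP, 22.8 kcal/mol at ωB97X-D/def2-TZVP and 21.0 kcal/mol at ωB97M-V/def2-TZVP. The blind forecast of 22.0 kcal/mol for the barrier in electronic energy above the reactant at its lowest located minimum at ωB97M-V/def2-TZVP//B3LYP-D3(BJ)/def2-SVP in the gas phase proved 1.0 kcal/mol too high, which counts as a hit. For the step as a whole, the calculation returns a reaction energy that comes to -1.1 kcal/mol between the reactant and the product, each at its lowest located minimum, in electronic energy at ωB97M-V/def2-TZVP//B3LYP-D3(BJ)/def2-SVP in the gas phase.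

Next, the geometry of the new bond. The optimised saddle point has an N6-N1 distance of 1.93 Å at the transition state. The forecast of 2.00 Å for N6-N1 proved 0.07 Å too long, which counts as a hit. The closed ring has an N6-N1 distance of 1.35 Å at the product end of the path.

Then the electronic side of the same saddle point. Bond orders are Wiberg bond orders in the IAO basis and charges are IAO charges, at B3LYP-D3(BJ)/def2-SVP. Charges come in pairs, one atom at a time. The ring nitrogen carries -0.31 e on N6 at the reactant end of the path, then -0.16 e on N6 at the transition state. The free end of the azide carries -0.12 e on N1 at the reactant end of the path, then -0.08 e on N1 at the transition state.

On to the bonds themselves. The calculation has a bond order of 0.50 for N6-N1, beside a bond order of 1.22 for C9-N4 and a bond order of 2.05 for N2-N1. N6-N1 stands at 41% of its change in bond order.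

Where on the path, then, does the saddle point stand? The blind forecast that the transition state would be central holds: the transition state is central.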